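`C/[C:6](=[C:8](\N)[C:3](=O)O)[N:9](C)N`

Reading the groups off the drawing: C6 carries a methyl group and N9, C8 carries an amino group and the acid carbon C3, and N9 itself carries a methyl group and an amino group: `C/[C:6](=[C:8](\N)[C:3](=O)O)[N:9](C)N>>C[N:9](N)[C:3](=O)O.C[C:6]#[C:8]N`. In this step, as in every member of its class, a carbon-nitrogen bond forms, a carbon-carbon bond breaks, a carbon-nitrogen bond breaks and a carbon-carbon double bond becomes a triple bond; the members are steps that start from one molecule, all from a public data set and recomputed here. Of a structure only the changing bonds, and which of them have an atom in common, decide on membership; 10 non-hydrogen atoms is the largest member's size.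

Notes on the reactant. It is one molecule, an alkene with C6 and C8 as its double-bonded carbons, and neither of them bears a hydrogen. Each of them bears a nitrogen: N9 on C6, the amino nitrogen on C8. N9 and the amino group on it make up a hydrazine unit. C3 bears a carbonyl oxygen and a hydroxyl group, a plain carboxylic acid on the alkene carbon C8. The double bond is drawn with the methyl group on C6 and the amino group on C8 on one side, so N9 and C3 share the other side. N9 and C3 are unbonded in the reactant, and the chain between them runs through C6 and C8.

Now the changes. One bond forms, N9-C3. Two bonds break: C3-C8, which holds the acid carbon on the alkene, and N9-C6, which holds the hydrazine unit on it. At the saddle point the reacting atoms N9, C6, C8 and C3 form a ring of four atoms. One molecule gives two. The first product is a carbamic acid, with the new bond from N9 to the carboxyl carbon C3. The second is an amino alkyne, and C6-C8 is its triple bond, with the methyl group on C6 and the amino group on C8.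

The geometries come from B3LYP-D3(BJ)/def2-SVP; the barriers, electronic energies in the gas phase, count from the minimum at the reactant end of the path. From B3LYP/def2-SVP to B3LYP-D3(BJ)/def2-SVP this step's barrier goes from 68.6 kcal/mol to 68.1 kcal/mol: by -0.5 kcal/mol. The 56 steps of its class computed alike show -0.1 kcal/mol in the median for that change, eight of ten between -1.1 kcal/mol and +0.5 kcal/mol: this step lies inside that span. The class's median move is small, -0.1 kcal/mol, so it is the allowance that counts; take the barrier at B3LYP/def2-SVP of a next step computed alike and add the median of its class; the barrier at B3LYP-D3(BJ)/def2-SVP should lie within 1.0 kcal/mol of that: of the steps counted, eight of ten or more bear that out. Left as it stands, this step's 68.6 kcal/mol at B3LYP/def2-SVP lies 0.5 kcal/mol from its barrier at B3LYP-D3(BJ)/def2-SVP; adding the median gives 68.5 kcal/mol and leaves 0.4 kcal/mol: within the allowance. This step is one of the 56 steps counted.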